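Start with what sits at the reacting atoms, straight from the drawing: `C[C:5](=[S:3])[O:7][c:9]1cccc(-c2cccnc2)c1>>C[C:5]([S:3][c:9]1cccc(-c2cccnc2)c1)=[O:7]`. The step drawn here, read from left to right, is a 1,3 shift of an aryl group from oxygen to sulfur in O-aryl thiono compounds. The reactant is a thiono ester of acetic acid: an aryl group stands on the single-bonded oxygen, and sulfur takes the place of the carbonyl oxygen. C5 is the thiocarbonyl carbon and bears a methyl group, a double bond to S3 and a single bond to O7. S3 is terminal, bonded to C5 alone, while O7 links C5 to C9. C9 is a carbon of a benzene ring, and the two ring carbons next to it carry hydrogen. The substituent on that ring stands meta to C9: a pyridine ring, joined through a carbon that has one ring carbon between it and the nitrogen. Both structures are neutral, with no formal charges. C9-O7 breaks and C9-S3 forms, in the same step. O7-C5 rises to a double bond and C5-S3 drops to a single bond. The product is a thioester: O7 is now the terminal carbonyl oxygen on C5, and S3 is the link between C5 and C9. Counted from the reactant at its lowest located minimum: electronic energies, gas phase, geometries from B3LYP-D3(BJ)/def2-SVP throughout. The barrier of this step: 41.9 kcal/mol at B3LYP-D3(BJ)/def2-SVP; 39.7 kcal/mol at B3LYP-D3(BJ)/def2-TZVP; the move, -2.2 kcal/mol. The moves of 253 steps computed alike in its class have the median -2.3 kcal/mol; between -2.5 kcal/mol and -1.9 kcal/mol fall eight of ten moves: this step lies inside that span. On a next step computed alike the B3LYP-D3(BJ)/def2-SVP barrier and the class's median together estimate the barrier that B3LYP-D3(BJ)/def2-TZVP would give, allowance 0.4 kcal/mol: for eight of ten or more of the counted steps the allowance was enough. With no median added, this step's two barriers, 41.9 kcal/mol and 39.7 kcal/mol, are 2.2 kcal/mol apart; adding the median gives 39.6 kcal/mol and leaves 0.1 kcal/mol: within the allowance. This step is itself among the 253 steps counted.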